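The forecaster's first thought on seeing the structures was to ask how electrophilic the reacting ring carbon could be. The reaction as drawn is `c1(-c2c(C=O)cn(-c3nc4cc(Cl)c[c:8]([Cl:3])c4o3)n2)ccc(Br)cc1.c1[n-:1]ccc1>>c1c(c(-c2ccc(Br)cc2)nn1-c1oc2c(cc(c[c:8]2-[n:1]2cccc2)Cl)n1)C=O.[Cl-:3]`. What happens here is an attack by an anion at a halogen-bearing aromatic carbon. The substrate is neutral and carries a second chlorine on the same benzo ring, an aldehyde group on its pyrazole and a bromophenyl group. The pyrrolide bears its negative charge on N1. C8-N1 forms and C8-Cl3 breaks, and chloride is the second product.

The forecaster reasoned that attack at C8 would place negative charge on ring positions with no direct outlet to the oxazole nitrogen or the aldehyde group. It reasoned that activation would be mainly inductive and would come from the ring oxygen, the second chlorine and the pyrazolyl-oxazole unit. The forecaster thought the lone pairs of the oxygen would oppose the charge somewhat. It judged C8 to be only moderately electrophilic. The forecaster judged the pyrrolide a weak and rather soft nucleophile because its charge would be spread through its ring. It thought chloride a decent leaving group but expected the ring to offer no strong sink. The forecaster expected no long-lived adduct and pictured one transition state. It expected C8-N1 to be clearly formed there and C8-Cl3 to be clearly stretched. In the gas phase the forecaster expected ion-dipole contacts to hold the reactants in a stabilised minimum. It concluded that this minimum, the moderate activation and the weak nucleophile would all weigh on the barrier.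

A neural network potential named OrbMol v2 gave both geometries and energies. Energies are gas-phase electronic energy, measured from the complex of both partners. GFN2-xTB provided charges and Wiberg bond orders.

For this step the calculation returns a barrier of 19.5 kcal/mol. The blind guess of 22.0 kcal/mol for the barrier ended up 2.5 kcal/mol too high. This step carries a -35.0 kcal/mol reaction energy, between the minima at either end, the products staying together as one complex. Turning to the partners, the pyrrolide has given up electron density at the saddle point, and the substrate has taken up electron density at the transition state. The start is one located arrangement of the partners, in one conformer, which need not be the lowest.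

The geometries come next. The reactant side has C8-Cl3 at 1.73 Å at the reactant end of the path, and the product side has C8-N1 at 1.40 Å at the path's end. The saddle point has C8-N1 with a bond order of 0.36 at the saddle point and C8-Cl3 with a bond order of 0.94. Its forming bond shows C8-N1 of length 2.02 Å at the saddle point. For this bond, the forecast of 1.85 Å for C8-N1 ended up 0.17 Å too short. The bond to the departing chlorine shows C8-Cl3 measuring 1.76 Å in the transition state. The guess of 2.10 Å for C8-Cl3 turned out 0.34 Å too long. The potential was trained to match ωB97M-V in def2-TZVPD. To match DFT on similar steps, the energy of the saddle point was lowered by three tenths of a kcal/mol.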